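The case under discussion is `C[S@:1](=O)c1ncco1.C[C:9](=[O:3])[O:5][OH:2]>>C[S@:1](=O)(c1ncco1)=[O:2].C[C:9]([OH:3])=[O:5]`. As drawn, S1 carries a methyl group, one oxygen and an oxazole ring, bound through the ring carbon that lies between nitrogen and oxygen. On the other side, O2 and O5 make up the peroxide link. O2 carries H2, and O5 is attached to C9, the carbon of an acetyl group whose carbonyl oxygen is O3. Partner A is `C[S@:1](=O)c1ncco1`, which bears S1, and partner B is `C[C:9](=[O:3])[O:5][OH:2]`, which bears O2, O3, O5, H2 and C9. The step drawn here, read from left to right, is an oxidation of a sulfoxide to a sulfone by a peracid. The barrier is computed for the neutral sulfoxide and the neutral peracid in the gas phase, so it gives no rate, and this step alone does not show how a sulfoxide compares with its sulfide.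

Comparing the two sides of the arrow, S1-O2 and H2-O3 form, while O2-H2 and O2-O5 break. Within the acetyl unit, C9-O3 drops to a single bond and O5-C9 rises to a double bond. The drawing leaves several matters open. Does O2 part from O5 before it reaches S1? Does H2 cross to O3 in the same motion? Where between reactant and product does the transition state lie?

The two bonds that must break on O2 begin with O2-O5 at 1.43 Å at the reactant end of the path and O2-H2 at 0.99 Å. The transition state has a single imaginary frequency of 376i cm-1 and S1-O2 at 2.04 Å and H2-O3 at 1.59 Å and O2-H2 at 1.02 Å and O2-O5 at 1.84 Å at the transition state. To put these geometries on a common scale, note that the bond orders are of Wiberg's kind, in the IAO basis and the charges are IAO charges, at B3LYP-D3(BJ)/def2-SVP. How far has the heavy-atom exchange come? O2-O5 stands at 52% of its change in bond order at the transition state, and S1-O2 stands at 35% of its change in bond order. As for the sequence, along the path S1-O2 lags behind O2-O5, and along the path O2-O5 changes before O2-H2. The hydrogen has its own account: along the path H2-O3 and O2-H2 change together. Over the whole set, on average the four forming and breaking bonds stand at 29% of their change in bond order at the transition state, and this is an early transition state. The path runs in one stage.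

Which partner gives up electrons on the way? Partner A has given up 0.44 e of charge at the transition state, and partner B has taken up 0.44 e of charge at the transition state. On the peroxide side the path runs from a charge of -0.16 e on O5 at the reactant end of the path to a charge of -0.34 e on O5 at the transition state.

How high is the climb? The level is ωB97M-V/def2-TZVP//B3LYP-D3(BJ)/def2-SVP in the gas phase, the energies are given in electronic energy and a barrier is counted from the complex of the two partners, unless something else is named. The calculation gives a 25.4 kcal/mol barrier in electronic energy above the complex of the two partners at ωB97M-V/def2-TZVP//B3LYP-D3(BJ)/def2-SVP in the gas phase. What does it cost to bend each partner into shape? The electronic distortion energy of partner A at B3LYP-D3(BJ)/def2-SVP in the gas phase, 1.8 kcal/mol, is smaller than that of partner B, 27.5 kcal/mol. Set against that cost stands an electronic interaction energy of -19.1 kcal/mol between the two distorted partners at the transition state at B3LYP-D3(BJ)/def2-SVP in the gas phase.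

Where does the step end? The path closes with a reaction energy of -76.2 kcal/mol in electronic energy between the minima at the two ends of the path at ωB97M-V/def2-TZVP//B3LYP-D3(BJ)/def2-SVP in the gas phase.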